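The forecaster had the structures, the bonds that change, the level and the medium. It had no number of the calculation. I start where it started, from the drawing: `c1ccc([N+:4](=[CH2:7])[O-:3])cc1.c1csc([C:5]#[CH:6])c1>>c1ccc([N:4]2[CH2:7][CH:6]=[C:5](c3cccs3)[O:3]2)cc1`.

As drawn, from left to right, this step is a 1,3-dipolar cycloaddition of a nitrone to an alkyne.

Partner A is `[CH2:7]=[N+:4]([O-:3])c1ccccc1`, which bears O3, N4 and C7, and partner B is `[CH:6]#[C:5]c1cccs1`, which bears C5 and C6.

I read the drawing atom by atom. In partner A, O3 is bonded to N4, N4 carries the phenyl ring, and N4 is double-bonded to the methylene carbon C7. N4 bears the positive formal charge and O3 the negative one. In partner B, C5 and C6 share the triple bond. C5 carries the thienyl ring, and C6 is the terminal carbon with its hydrogen. Two bonds must form: C7-C6 and O3-C5. That closes a ring of five atoms: O3, N4, C7, C6 and C5. C7-N4 drops to a single bond. In the product, C5 and C6 are joined by a double bond.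

Now the forecast, before any number. The forecaster expected a strongly exothermic step, since two sigma bonds would form for two pi bonds. It reasoned that the saddle point would be reached with both new bonds still long. That should place the transition state on the early side of the path. The forecaster thought C7 would act as the nucleophile and attack the terminal carbon C6, but it probably mistook the polarity, since the nucleophilic end of a nitrone is the oxygen. It expected C7-C6 to be the shorter of the two, and it guessed a length for each. The forecaster judged partner A a small, reactive dipole, since it would carry only a phenyl on N4. It reasoned that partner B would be activated only mildly. It thought that bending the linear triple bond would cost distortion energy. The forecaster guessed one figure for the barrier above the complex of the two partners.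

Now I open the calculation and take the bonds one at a time. Scale comes from the closed ring. The calculation finds a C7-C6 distance of 1.51 Å at the product end of the path and a C7-C6 distance of 2.14 Å at the transition state. The forecast of 2.20 Å for C7-C6 turned out 0.06 Å too long, which counts as a hit.

Next, the carbon-oxygen bond. The optimised structure has an O3-C5 distance of 1.38 Å at the product end of the path and an O3-C5 distance of 2.43 Å at the transition state. The forecast of 2.35 Å for O3-C5 turned out 0.08 Å too short, which counts as a hit.

Lengths are one measure. Bond orders are the other. The charges are IAO charges and the bond orders are of Wiberg's kind, in the IAO basis, at B3LYP-D3(BJ)/def2-SVP. The two new bonds stand at a bond order of 0.36 for C7-C6 at the transition state and a bond order of 0.17 for O3-C5. Inside the partners I note a bond order of 1.36 for C7-N4, a bond order of 2.47 for C6-C5 and a bond order of 1.26 for N4-O3. Then I put each new bond on its own scale. C7-C6 stands at 35% of its change in bond order, and O3-C5 stands at 17% of its change in bond order. On average the two forming bonds stand at 26% of their change in bond order, with a synchronicity of 0.65 at the transition state. The blind forecast that the transition state would be early holds: the saddle point is early. The path runs in one stage. As for the sequence, along the path C7-C6 changes before O3-C5.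

Now the charges at the two ends of partner A. For the oxygen I compare -0.51 e on O3 at the reactant end of the path with -0.46 e on O3 at the transition state. For the methylene carbon I compare -0.25 e on C7 at the reactant end of the path with -0.19 e on C7 at the transition state.

I turn to the energies. The setting, unless another is named: electronic energy, ωB97M-V/def2-TZVP//B3LYP-D3(BJ)/def2-SVP, the gas phase, with a barrier measured from the complex of the two partners. The frontier orbitals come next. Partner A has the HOMO of partner A at -6.2 eV at B3LYP-D3(BJ)/def2-SVP and the LUMO of partner A at -1.6 eV at B3LYP-D3(BJ)/def2-SVP. Partner B has the HOMO of partner B at -6.3 eV at B3LYP-D3(BJ)/def2-SVP and the LUMO of partner B at -1.3 eV at B3LYP-D3(BJ)/def2-SVP. The gap from the HOMO of partner A to the LUMO of partner B at B3LYP-D3(BJ)/def2-SVP, 4.9 eV, and the gap from the HOMO of partner B to the LUMO of partner A at B3LYP-D3(BJ)/def2-SVP, 4.7 eV, are about the same.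

What does the distortion cost? The electronic distortion energy of partner A at B3LYP-D3(BJ)/def2-SVP in the gas phase, 7.8 kcal/mol, and that of partner B, 7.1 kcal/mol, are about the same. The 7.8 kcal/mol of electronic energy to distort partner A, the 7.1 kcal/mol of electronic energy to distort partner B and the electronic interaction energy of -11.1 kcal/mol between them add up to the barrier of 3.8 kcal/mol in electronic energy above the separated molecules at B3LYP-D3(BJ)/def2-SVP in the gas phase. Beside it I set a barrier that comes to 12.8 kcal/mol above the complex of the two partners, in electronic energy at B3LYP-D3(BJ)/def2-SVP in the gas phase. Keep basis-set superposition in mind: with a double-zeta basis, partners that sit close use each other's basis functions, so the complex and the saddle point both come out a few kcal/mol too low relative to the separated molecules.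

Does a change of medium move this barrier? At B3LYP-D3(BJ)/def2-SVP, in electronic energy, a conductor-like polarizable continuum model of acetonitrile in place of the gas phase raises the barrier, counted from the separated molecules, by 1.6 kcal/mol. At B3LYP-D3(BJ)/def2-SVP, in electronic energy, the SMD (solvation model based on density) continuum model of acetonitrile in place of the gas phase moves the barrier, counted from the separated molecules, by 1.0 kcal/mol: the two values count as about the same.

Now the step as a whole. It comes to a reaction energy of -48.1 kcal/mol between the minima at the two ends of the path, in electronic energy at ωB97M-V/def2-TZVP//B3LYP-D3(BJ)/def2-SVP in the gas phase.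

One question remains: how high is the climb from the complex? The calculation gives a barrier that comes to 17.0 kcal/mol above the complex of the two partners, in electronic energy at ωB97M-V/def2-TZVP//B3LYP-D3(BJ)/def2-SVP in the gas phase. The blind forecast of 17.0 kcal/mol for the barrier in electronic energy above the complex of the two partners at ωB97M-V/def2-TZVP//B3LYP-D3(BJ)/def2-SVP in the gas phase turned out exactly right, which counts as a hit.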